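What can be said before any energy enters? Start with the drawing: `CC(=O)OC[CH2:6][C:1](=[O:5])[N-:7][N+:8](C)(C)C>>CC(=O)OC[CH2:6][N:7]=[C:1]=[O:5].C[N:8](C)C`. On the left, C1 carries the doubly bonded O5, the methylene carbon C6 and N7. N7 bears a formal negative charge and is joined to N8, which bears a formal positive charge and three methyl groups. C6 is tied through a second methylene carbon to the oxygen of the ester group, and none of the ester atoms carries a label. On the right, N7 is bonded to C6 and C1, C1 is bonded to N7 and O5 alone, and N8 has gone off as a neutral amine, `C[N:8](C)C`. The drawing demands three changes: C6-N7 forms, C6-C1 breaks and N7-N8 breaks. C1-N7, single on the left, rises to a double bond. The step drawn here, read from left to right, is a Curtius-type rearrangement of an N-acyl aminimide, the carbon group passing from the acyl carbon to nitrogen as the tertiary amine leaves.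

The drawing says nothing about cost. How high is the saddle point between these two ends? Is that height a single number? What becomes of it when the level of theory changes on the same structures, and when a continuum medium surrounds them?

Before any height can be quoted, the terms need fixing: unless something else is named, barriers are counted from the reactant at its lowest located minimum and given in electronic energy, in the gas phase, at ωB97M-V/def2-TZVP//B3LYP-D3(BJ)/def2-SVP. On those terms the calculation arrives at a barrier of 40.2 kcal/mol in electronic energy above the reactant at its lowest located minimum at ωB97M-V/def2-TZVP//B3LYP-D3(BJ)/def2-SVP in the gas phase.

A sceptic keeps the geometries and asks what other levels return. On the geometries optimised at B3LYP-D3(BJ)/def2-SVP, the saddle point's and those of the minima on both sides, the barrier in electronic energy above the reactant at its lowest located minimum in the gas phase comes to 35.8 kcal/mol at B3LYP-D3(BJ)/def2-SVP, 34.6 kcal/mol at B3LYP-D3(BJ)/6-31G(d), 37.9 kcal/mol at PBE0-D3(BJ)/def2-TZVP and 40.2 kcal/mol at ωB97M-V/def2-TZVP. What does each step away from the geometry's own level amount to, in sign and in size? Going from B3LYP-D3(BJ)/def2-SVP to B3LYP-D3(BJ)/6-31G(d)//B3LYP-D3(BJ)/def2-SVP, in electronic energy in the gas phase, lowers the barrier, counted from the reactant at its lowest located minimum, by 1.2 kcal/mol. For the third level in that row, going from B3LYP-D3(BJ)/def2-SVP to PBE0-D3(BJ)/def2-TZVP//B3LYP-D3(BJ)/def2-SVP, in electronic energy in the gas phase, raises the barrier, counted from the reactant at its lowest located minimum, by 2.1 kcal/mol.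

One question on the surroundings remains: what does a continuum do to the barrier at the level of the geometry? Going from the gas phase to a conductor-like polarizable continuum model of acetonitrile at B3LYP-D3(BJ)/def2-SVP, in electronic energy, raises the barrier, counted from the reactant at its lowest located minimum, by 4.6 kcal/mol, and going from the gas phase to the SMD (solvation model based on density) continuum model of acetonitrile at B3LYP-D3(BJ)/def2-SVP, in electronic energy, raises the barrier, counted from the reactant at its lowest located minimum, by 4.2 kcal/mol. With the second solvent in place of the first, going from the gas phase to a conductor-like polarizable continuum model of toluene at B3LYP-D3(BJ)/def2-SVP, in electronic energy, raises the barrier, counted from the reactant at its lowest located minimum, by 2.5 kcal/mol, and going from the gas phase to the SMD (solvation model based on density) continuum model of toluene at B3LYP-D3(BJ)/def2-SVP, in electronic energy, raises the barrier, counted from the reactant at its lowest located minimum, by 1.7 kcal/mol.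

Where does the step lead, once the saddle point is passed? The step ends with a -24.7 kcal/mol reaction energy in electronic energy between the minima at the two ends of the path at B3LYP-D3(BJ)/def2-SVP in the gas phase. The calculation also gives a -20.2 kcal/mol reaction energy in electronic energy between the minima at the two ends of the path at ωB97M-V/def2-TZVP//B3LYP-D3(BJ)/def2-SVP in the gas phase.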